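`COC(=O)[C:6](C#N)=[N+:5]=[N-:2].C1CC[C:4](=[S:8])C1`

Student: How far is the barrier of this step corrected, and what margin should I keep on a further one?

Tutor: The bonds change in a ring of five reacting atoms at the saddle point, C6, N5, N2, C4 and S8, and the reaction as drawn is `COC(=O)[C:6](C#N)=[N+:5]=[N-:2].C1CC[C:4](=[S:8])C1>>COC(=O)[C@:6]1(C#N)[N:5]=[N:2][C:4]2(CCCC2)[S:8]1`. The step drawn here, read from left to right, is a 1,3-dipolar cycloaddition of a diazo compound to a thiocarbonyl group.

In the diazo compound, C6 carries a methyl ester group and a cyano group and stands doubly bonded to N5, which bears the formal positive charge; the terminal N2 bears the formal negative charge. The partner is cyclopentanethione: C4 belongs to a carbocycle of five atoms and stands doubly bonded to S8. At the saddle point the carbonyl group of the ester on C6 is s-cis, its oxygen on the same side of its bond to C6 as the double bond C6-N5.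

Two bonds form: C6-S8 joins the diazo carbon to sulfur, and N2-C4 joins the terminal nitrogen to the thiocarbonyl carbon. C6-N5 drops to a single bond, and S8-C4 drops to a single bond. The formal charges on N5 and N2 are gone in the product. That product is a spiro compound: C4 is the atom shared by the cyclopentane ring and the new ring, and it bears S8, N2 and two ring carbons. C6 now bears the ester group, the cyano group, N5 and S8, and it is a stereocentre as drawn.

In this class two molecules meet at the saddle point; its barriers here are measured from the separated molecules, at B3LYP-D3(BJ)/def2-SVP, gas phase, on that level's own geometries and harmonic frequencies. To the electronic barrier is added the change in zero-point energy, the energy that a molecule's vibrations keep even at absolute zero. With zero-point energy the barrier of this step reads 10.6 kcal/mol, in electronic energy 9.7 kcal/mol: they differ by the correction, +0.9 kcal/mol. 44 steps of the class are counted: their median correction is +1.4 kcal/mol, and four of five run from +1.0 kcal/mol to +1.8 kcal/mol; this step's correction lies under that range. With 1.4 kcal/mol added, the electronic barrier met the barrier with zero-point energy within 0.4 kcal/mol in at least four of five counted steps; the same serves for a further step of the class. Tried on this step: 9.7 kcal/mol and 1.4 kcal/mol add up to 11.1 kcal/mol; the calculation gives 10.6 kcal/mol: 0.5 kcal/mol off, outside the margin.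

How often such an estimate holds was counted on some computed cases of the class; for further cases it may hold less often.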